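Let us start with what you can read off the drawing: `c1cc([C:6]#[CH:8])co1.C1CO[BH:5]O1>>c1cc([C:6](=[CH2:8])[B:5]2OCCO2)co1`. On the left you have two molecules. Take the carbon pair of the triple bond. C6 is attached to the furan ring and carries no hydrogen of its own, while C8 is the terminal carbon and carries one hydrogen. The two ends of the triple bond therefore differ: a ring on one, a hydrogen on the other. Now the partner. B5 has two oxygens on it, both belonging to one ring, and H5 is its third neighbour.

What has moved on the right? You find B5 on C6, the carbon that bears the furan ring, and the former H5 on C8, which now carries two hydrogens. So C6-B5 forms, C8-H5 forms and B5-H5 breaks, and C6-C8 is drawn triple on the left and double on the right. Both rings are drawn unchanged. As drawn, from left to right, this step is a hydroboration of an alkyne by a free monomeric borane, boron and hydrogen adding to one side over four centres.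

That much you get from the drawing alone. For the rest you need numbers, so here are the terms. The setting, unless another is named: electronic energy, B3LYP-D3(BJ)/def2-SVP, the gas phase, with a barrier measured from the complex of the two partners. Throughout, bond orders are Wiberg bond orders in the IAO basis.

Now walk along the path with me, and keep your eye on B5 and on its bonds C6-B5 and B5-H5, with C8-H5 beside them. 25% of the way along the stretch of the path in which the bonds change, the electronic energy at B3LYP-D3(BJ)/def2-SVP in the gas phase lies 29.5 kcal/mol above the complex of the two partners; C6-B5 measures 2.17 Å (bond order 0.22), C8-H5 measures 2.17 Å (0.01), B5-H5 measures 1.22 Å (0.88).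

Where does the transition state lie? The transition state is reached at 53% of the stretch of the path in which the bonds change.

And what do C6-B5, C8-H5 and B5-H5 look like there? 53% of the way along the stretch of the path in which the bonds change, the electronic energy at B3LYP-D3(BJ)/def2-SVP in the gas phase lies 38.5 kcal/mol above the complex of the two partners; C6-B5 measures 1.77 Å (bond order 0.51), C8-H5 measures 1.67 Å (0.18), B5-H5 measures 1.27 Å (0.64).

How high is that climb, then? The climb comes out as a 38.5 kcal/mol barrier at B3LYP-D3(BJ)/def2-SVP in the gas phase, in electronic energy, above the complex of the two partners, and beside it stands a 39.4 kcal/mol barrier at ωB97M-V/def2-TZVP//B3LYP-D3(BJ)/def2-SVP in the gas phase, in electronic energy, above the complex of the two partners.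

How far have the bond changes come at that point? Judged by how far the bond changes have come at the transition state, 35% on average (under 40% early, over 60% late), the transition state is early; the per cent of the stretch says where it lies on the way, which is another measure.

Then turn to H5 and its two bonds, B5-H5 and C8-H5. 75% of the way along the stretch of the path in which the bonds change, the electronic energy at B3LYP-D3(BJ)/def2-SVP in the gas phase lies 18.6 kcal/mol above the complex of the two partners; C6-B5 measures 1.56 Å (bond order 0.80), C8-H5 measures 1.17 Å (0.71), B5-H5 measures 1.55 Å (0.19). The point at 75% of that stretch is not the path's end: its energy stands 63.6 kcal/mol above the minimum at the product end of the path. The step comes out with a reaction energy of -45.0 kcal/mol at B3LYP-D3(BJ)/def2-SVP in the gas phase, in electronic energy, between the minima at the two ends of the path.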